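Two bonds have to be made in `N#Cc1ccc([C:8]#[N+:2][CH2-:5])cc1.CN(C)[C:4]#[N:7]>>CN(C)[C:4]1=[N:7][CH2:5][N:2]=[C:8]1c1ccc(C#N)cc1`: C8-C4 and C5-N7. Nothing is drawn as broken outright. C4-N7 and C8-N2 are each drawn as a triple bond on the left of the arrow and as a double bond on the right.

As drawn, from left to right, this step is a 1,3-dipolar cycloaddition of a nitrile ylide to a cyano group.

Which atoms carry what, and what ring do the new bonds close? C8 holds the benzene ring, which bears the second cyano group at the para position, and C8 is joined to N2. N2 is joined in turn to C5, a methylene end. As drawn, N2 has a formal positive charge and C5 a formal negative one. In the partner, C4 holds the dimethylamino group and is joined to N7, the end of the chain. C8 bonds to C4 and C5 bonds to N7, so a five-membered ring closes. The product as drawn has no formal charges, and the cyano group on the benzene ring is drawn alike on both sides.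

Where was the geometry found? The saddle point and the minima on both sides were optimised at B3LYP-D3(BJ)/def2-SVP, and every other level named below is a single point on those geometries. Unless something else is named, barriers are counted from the separated molecules and given in electronic energy, in the gas phase, at B3LYP-D3(BJ)/def2-SVP.

How high is the barrier at the geometry's own level? The step has a barrier of 5.1 kcal/mol at B3LYP-D3(BJ)/def2-SVP in the gas phase, in electronic energy, above the separated molecules.

What do the other levels make of these structures? The first single point leaves the dispersion term out, and it yields a barrier of 12.9 kcal/mol at B3LYP/def2-SVP//B3LYP-D3(BJ)/def2-SVP in the gas phase, in electronic energy, above the separated molecules. With another functional and another basis set, the step has a barrier of 5.2 kcal/mol at M06-2X/6-31G(d)//B3LYP-D3(BJ)/def2-SVP in the gas phase, in electronic energy, above the separated molecules. The third single point keeps the basis set of the geometry and takes a third functional, which yields a barrier of 4.4 kcal/mol at PBE0-D3(BJ)/def2-SVP//B3LYP-D3(BJ)/def2-SVP in the gas phase, in electronic energy, above the separated molecules.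

And the whole step, from the two reactants to the ring? The geometry's own level gives a reaction energy of -68.3 kcal/mol at B3LYP-D3(BJ)/def2-SVP in the gas phase, in electronic energy, between the separate, relaxed molecules of the two sides. With the dispersion term left out, the step comes to a reaction energy of -60.2 kcal/mol at B3LYP/def2-SVP//B3LYP-D3(BJ)/def2-SVP in the gas phase, in electronic energy, between the separate, relaxed molecules of the two sides. The second single point has a reaction energy of -75.4 kcal/mol at M06-2X/6-31G(d)//B3LYP-D3(BJ)/def2-SVP in the gas phase, in electronic energy, between the separate, relaxed molecules of the two sides, and the third has a reaction energy of -78.6 kcal/mol at PBE0-D3(BJ)/def2-SVP//B3LYP-D3(BJ)/def2-SVP in the gas phase, in electronic energy, between the separate, relaxed molecules of the two sides.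

How far does each level stand from the barrier at the geometry's own level? Take the dispersion term: at B3LYP-D3(BJ)/def2-SVP, in electronic energy, the D3(BJ) dispersion term lowers the barrier, counted from the separated molecules, by 7.8 kcal/mol. Next comes the change of functional and basis set: going from B3LYP-D3(BJ)/def2-SVP to M06-2X/6-31G(d)//B3LYP-D3(BJ)/def2-SVP, in electronic energy in the gas phase, moves the barrier, counted from the separated molecules, by 0.1 kcal/mol: the two values count as about the same. Then comes the change of functional alone: going from B3LYP-D3(BJ)/def2-SVP to PBE0-D3(BJ)/def2-SVP//B3LYP-D3(BJ)/def2-SVP, in electronic energy in the gas phase, moves the barrier, counted from the separated molecules, by 0.7 kcal/mol: the two values count as about the same.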